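Take the structures as drawn, `C1CC1[N+:4](=[CH2:2])[O-:6].FC(F)(F)[C:8]#[N:1]>>FC(F)(F)[C:8]1=[N:1][CH2:2][N:4](C2CC2)[O:6]1`, and ask what sits on or next to the atoms that react. The step drawn here, read from left to right, is a 1,3-dipolar cycloaddition of a nitrone to a nitrile.

Start with the nitrone. What does N4 carry? It carries a cyclopropyl group, a ring of three carbons, and it is also bonded to O6 and C2. That gives N4 three neighbours and a positive formal charge. O6 has a single neighbour and a negative formal charge. C2 is a methylene end: it bears two hydrogens and is joined to N4 by a double bond.

And the nitrile? This is a neutral molecule built around the triple bond N1-C8. N1 is the terminal atom and carries no group at all. C8 carries the trifluoromethyl group, so three fluorines stand on the carbon next to this reacting atom.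

Which bonds must form? You need two. C2-N1 forms between the methylene end of the nitrone and the nitrogen of the nitrile. O6-C8 forms between the nitrone oxygen and the nitrile carbon.

What becomes of the multiple bonds you started with? C2-N4 drops to a single bond, and N1-C8, triple in the nitrile, is drawn as a double bond in the product.

The two new bonds close a ring of five atoms. In it, C2 is a methylene group between two nitrogens, C8 bears O6, N1 and the trifluoromethyl group, and N4 bears the cyclopropyl group and has lost its formal charge, as has O6.

Counted from the separated molecules: electronic energies, gas phase, geometries from B3LYP-D3(BJ)/def2-SVP throughout.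

+4.6 kcal/mol: by so much this step's barrier moves from B3LYP-D3(BJ)/def2-SVP, 3.2 kcal/mol, to B3LYP-D3(BJ)/def2-TZVP, 7.8 kcal/mol.

In its class, 51 steps computed alike, the same change comes to +4.9 kcal/mol in the median and to between +4.2 kcal/mol and +5.5 kcal/mol in eight of ten: this step lies inside that span.

In eight of ten or more of these steps the class's median, added to the barrier at B3LYP-D3(BJ)/def2-SVP, gave the barrier at B3LYP-D3(BJ)/def2-TZVP to within 0.7 kcal/mol: on a next step of the class computed alike allow for that much.

This step's own sum, 8.1 kcal/mol, misses its barrier at B3LYP-D3(BJ)/def2-TZVP by 0.3 kcal/mol: within the allowance; with nothing added the two barriers lie 4.6 kcal/mol apart; this step is one of the 51 steps counted.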